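What sits on and next to the reacting atoms in `Clc1ccc([C:4]#[N+:8][S-:9])cc1.C[CH:5]=[CH2:6]>>C[C@@H:5]1[S:9][N:8]=[C:4](c2ccc(Cl)cc2)[CH2:6]1`? C4 carries a para-chlorophenyl group, with the chlorine on the ring carbon opposite the one bonded to C4. C4 is joined to N8 by a drawn triple bond, and N8 is joined to S9. N8 carries a formal positive charge. S9 stands at the end of this chain, bears no other group and carries a formal negative charge. In the alkene, C5 bears a methyl group and one hydrogen. C6 is a methylene end, joined to C5 by the double bond.

The step drawn here, read from left to right, is a 1,3-dipolar cycloaddition of a nitrile sulfide to an alkene.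

Which bonds change, and between which atoms? Two bonds form, each joining one molecule to the other. C4-C6 links the carbon bearing the aryl group to the methylene end of the alkene. S9-C5 links the terminal sulfur to the alkene carbon bearing the methyl group. The two chain ends, C4 and S9, thus take up the new partners, while N8, between them, gains none. In the same step, C4-N8 drops to a double bond and C6-C5 drops to a single bond. The nitrogen-sulfur bond is drawn single on both sides.

What is new in the product, `C[C@H:5]1[CH2:6][C:4](c2ccc(Cl)cc2)=[N:8][S:9]1`? It holds a five-membered ring of one sulfur, one nitrogen and three carbons, and it has no formal charges. C4 bears the aryl group on the ring, C6 is a ring methylene, and C5 is a stereocentre bearing the methyl group, one hydrogen and S9.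

On geometries from B3LYP-D3(BJ)/def2-SVP throughout: electronic energies in the gas phase, with barriers from the separated molecules. From B3LYP/def2-SVP to B3LYP-D3(BJ)/def2-SVP this step's barrier goes from 12.5 kcal/mol to 4.7 kcal/mol: by -7.8 kcal/mol. The 453 steps of its class computed alike show -9.6 kcal/mol in the median for that change, eight of ten between -11.5 kcal/mol and -7.5 kcal/mol: this step lies inside that span. In eight of ten or more of these steps the class's median, added to the barrier at B3LYP/def2-SVP, gave the barrier at B3LYP-D3(BJ)/def2-SVP to within 2.1 kcal/mol: on a next step of the class computed alike allow for that much. On this step itself 12.5 kcal/mol with the median added gives 2.9 kcal/mol, 1.8 kcal/mol from the 4.7 kcal/mol at B3LYP-D3(BJ)/def2-SVP: within that allowance.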